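Reading `C/[C:6]([C:5](N)=[CH2:9])=[C:8](\C)N>>C[C:6]1=[C:5](N)[CH2:9][C:8]1(C)N` from the left, an amino group and a methyl group sit on C8, a methyl group sits on C6, an amino group sits on C5, and C9 is a methylene end with two hydrogens. Sorted by what happens to the bonds, this step stands with steps that start from one molecule, from a public data set, recomputed alike, in which likewise a carbon-carbon bond forms, a carbon-carbon single bond becomes a double bond and two carbon-carbon double bonds become single bonds. In the steps of one class the same bonds change and the same ones share an atom; the members have at most 10 non-hydrogen atoms. The reactant is a diene: the double bond between C9 and C5 and the double bond between C6 and C8 are joined by the single bond C5-C6, which puts C9 and C8 at the two ends of the diene. C5, C6 and C8 carry no hydrogen. Each amino nitrogen stands directly on a doubly bonded carbon, so both amino groups are enamine nitrogens. In this step the two ends of the diene meet, and the new bond C8-C9 forms. C6-C8 drops to a single bond, C5-C9 drops to a single bond, and C5-C6 rises to a double bond. At the saddle point the reacting atoms form a ring of four atoms. The product `C[C:6]1=[C:5](N)[CH2:9][C:8]1(C)N` is a cyclobutene, a ring of four carbons: C8 is now a saturated ring carbon with its amino and methyl groups, C9 is a ring methylene, and the amino group on C5 and the methyl group on C6 now stand on the ring double bond. The geometries come from B3LYP-D3(BJ)/def2-SVP; the barriers, electronic energies in the gas phase, count from the minimum at the reactant end of the path. This step's barrier reads 47.5 kcal/mol at B3LYP-D3(BJ)/def2-SVP and 48.5 kcal/mol at ωB97M-V/def2-TZVP, a move by +1.0 kcal/mol. Among the 388 steps of its class computed alike the median move is +1.2 kcal/mol; between -0.1 kcal/mol and +2.5 kcal/mol lie eight of ten: this step lies inside that span. A median move of +1.2 kcal/mol is less than the scatter around it: the allowance counts for more than the median; the barrier at ωB97M-V/def2-TZVP of a next step computed alike is estimated by its barrier at B3LYP-D3(BJ)/def2-SVP with the class's median added, give or take 1.3 kcal/mol: of the steps counted, eight of ten or more bear that out. If nothing is added, this step's barrier at B3LYP-D3(BJ)/def2-SVP is 1.0 kcal/mol off the one at ωB97M-V/def2-TZVP; with the median added the sum reads 48.7 kcal/mol and misses by 0.2 kcal/mol: within the allowance. This step is itself among the 388 steps counted.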